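`O=c1o[cH:4][cH:2][cH:8][c:1]1C(F)(F)F.CC(C)(C)[C:7]#[CH:6]>>CC(C)(C)[C:7]1=[CH:6][C@H:4]2OC(=O)[C@:1]1(C(F)(F)F)[CH:8]=[CH:2]2`

`O=c1o[cH:4][cH:2][cH:8][c:1]1Cl.CC(C)(C)[C:7]#[CH:6]>>CC(C)(C)[C:7]1=[CH:6][C@@H:4]2OC(=O)[C@@:1]1(Cl)[CH:8]=[CH:2]2`

Taken from left to right as drawn, each of the two reactions is a Diels-Alder reaction of a 2-pyrone with an alkyne.

Same in both members: the alkyne on the left-hand side, with a tert-butyl group on C7 and a hydrogen on C6, and beside it the pyrone ring, whose atoms in sequence are the carbonyl carbon, the ring oxygen, C4, C2, C8 and C1. The right-hand side is a single molecule in each member. In it C1 and C4 are linked by three two-atom bridges: C7 and C6, then C8 and C2, then the carbonyl carbon and the ring oxygen. Two bonds form, C1-C7 and C4-C6, and these are the bonds the right-hand side has that the left-hand side has not. No pair of atoms loses its bond entirely. C7-C6 drops to a double bond. C1-C8 and C2-C4 each drop to a single bond. C8-C2 rises to a double bond. The one changed group stands on C1: the trifluoromethyl member has a trifluoromethyl group there, the chloro member a chlorine atom. So in each member the group is attached directly to an atom that gains a new bond. On the left-hand side C1 is a ring carbon next to the carbonyl carbon. On the right-hand side C1 is a bridgehead, and its four neighbours are the changed group, C7, C8 and the carbonyl carbon.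

Both reaction energies are defined alike: the difference between the separate, relaxed molecules of the two sides, with the left-hand side subtracted; at neither level is a structure relaxed again: reactants and products stand as optimised at B3LYP-D3(BJ)/def2-SVP; gas phase and electronic energy are common to the four reaction energies; lower means more negative or less positive, and a lower member is named only where the two differ by more than 1.0 kcal/mol.

Taken at B3LYP/def2-SVP, the reaction energy is -19.0 kcal/mol in the trifluoromethyl member's case and -22.3 kcal/mol in the chloro member's; the chloro member's reaction energy is the lower of the two, by 3.3 kcal/mol.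

The reaction energies at B3LYP-D3(BJ)/def2-SVP are -31.2 kcal/mol (the trifluoromethyl member) and -34.0 kcal/mol (the chloro member): a difference of 2.8 kcal/mol, and the chloro member lies lower.

Subtracting the trifluoromethyl member's reaction energy from the chloro member's gives the energy of a formal exchange: the chloro member's reaction forwards, the trifluoromethyl member's backwards.

The shifts from B3LYP/def2-SVP to B3LYP-D3(BJ)/def2-SVP are -12.2 kcal/mol (the trifluoromethyl member) and -11.7 kcal/mol (the chloro member); the difference was -3.3 kcal/mol and becomes -2.8 kcal/mol: a change of 0.5 kcal/mol.

The count for this class covers 550 pairs built from 320 reactions: this change of level shifts a reaction energy by 8.9 kcal/mol and the difference within a pair by 1.2 kcal/mol, median sizes; in eight pairs out of ten the difference changes by at most 2.3 kcal/mol; of 433 pairs with a lower member at B3LYP/def2-SVP, that member is still the lower at B3LYP-D3(BJ)/def2-SVP in 377, the other one in 4, and the call is too close in 52; this pair is one of the pairs counted for the class.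

If a further pair from the class is to be judged, the difference at B3LYP/def2-SVP serves as the estimate at B3LYP-D3(BJ)/def2-SVP, to within 2.3 kcal/mol eight times out of ten; the ranking is kept in 377 of 433 ranked pairs; single reaction energies are shifted at least twice as much, 8.9 kcal/mol against 1.2 kcal/mol in the median; the counts compare one setting with the other and give no verdict on either level.

In this pair the difference changes by 0.5 kcal/mol, within the rule's 2.3 kcal/mol; the chloro member stays the lower member, at B3LYP/def2-SVP and at B3LYP-D3(BJ)/def2-SVP.

How often such an estimate holds was counted on some computed cases of the class; for further cases it may hold less often.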